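Question: what is the barrier of this step, and on what does its value depend?

In `C/[CH:6]=[CH:3]/[CH:4]=[CH:9]/Cl.Clc1ccc(C[CH:2]=[O:1])cc1>>C[C@@H:6]1[CH:3]=[CH:4][C@H:9](Cl)[O:1][C@H:2]1Cc1ccc(Cl)cc1`, the four-carbon chain carries a methyl group on C6 and a chlorine atom on C9, its two ends. C2 is the aldehyde carbon, bonded to O1 and to a methylene group that leads to a chlorinated benzene ring. Two bonds form, C6-C2 and C9-O1, and they close a ring of six atoms: C6, C3, C4, C9, O1 and C2. C3-C4 rises to a double bond, while C6-C3, C4-C9 and C2-O1 each drop to a single bond. As drawn, from left to right, this step is a hetero-Diels-Alder reaction of a diene with a heterodienophile. The transition state is exo, and its reacting atoms form a ring of six atoms.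

How high is the saddle point? From which minimum is the climb counted? What do other levels make of the same structures, and what does a continuum medium do?

Here the level is ωB97M-V/def2-TZVP//B3LYP-D3(BJ)/def2-SVP in the gas phase, energies are told in electronic energy and a barrier is measured from the separated molecules, save where something else is named. The step has a 23.7 kcal/mol barrier at ωB97M-V/def2-TZVP//B3LYP-D3(BJ)/def2-SVP in the gas phase, in electronic energy, above the separated molecules.

The reactant end of the path is a minimum of its own, the complex of the two partners. Counting from this zero gives a 26.9 kcal/mol barrier at ωB97M-V/def2-TZVP//B3LYP-D3(BJ)/def2-SVP in the gas phase, in electronic energy, above the complex of the two partners. The two zeros can also be compared at the level of the geometries. Counted from the complex of the two partners the barrier in electronic energy at B3LYP-D3(BJ)/def2-SVP in the gas phase is 5.6 kcal/mol higher than counted from the separated molecules. One caution: in a basis of this size each partner borrows the other's basis functions once the two are close, which lowers the complex and the transition state by a few kcal/mol against the separated molecules (basis-set superposition).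

The next variable is the method, applied to unchanged geometries. Level after level on the same structures (the saddle point and the minima on both sides, from B3LYP-D3(BJ)/def2-SVP), the barrier in electronic energy above the separated molecules in the gas phase reads 18.1 kcal/mol at B3LYP-D3(BJ)/def2-SVP, 20.5 kcal/mol at M06-2X/6-31G(d), 23.2 kcal/mol at ωB97X-D/6-311+G(d,p) and 23.7 kcal/mol at ωB97M-V/def2-TZVP. Each entry can also be set against the level of the geometry. From B3LYP-D3(BJ)/def2-SVP to M06-2X/6-31G(d)//B3LYP-D3(BJ)/def2-SVP the barrier, counted from the separated molecules, rises by 2.4 kcal/mol; both barriers are in electronic energy in the gas phase. Likewise, from B3LYP-D3(BJ)/def2-SVP to ωB97X-D/6-311+G(d,p)//B3LYP-D3(BJ)/def2-SVP the barrier, counted from the separated molecules, rises by 5.1 kcal/mol; both barriers are in electronic energy in the gas phase.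

Last comes the medium, with two solvents and two continuum models for each. Going from the gas phase to a conductor-like polarizable continuum model of acetonitrile at B3LYP-D3(BJ)/def2-SVP, in electronic energy, raises the barrier, counted from the separated molecules, by 2.8 kcal/mol, and going from the gas phase to the SMD (solvation model based on density) continuum model of acetonitrile at B3LYP-D3(BJ)/def2-SVP, in electronic energy, raises the barrier, counted from the separated molecules, by 3.1 kcal/mol. Turning to the other solvent, going from the gas phase to a conductor-like polarizable continuum model of toluene at B3LYP-D3(BJ)/def2-SVP, in electronic energy, raises the barrier, counted from the separated molecules, by 1.5 kcal/mol, and going from the gas phase to the SMD (solvation model based on density) continuum model of toluene at B3LYP-D3(BJ)/def2-SVP, in electronic energy, raises the barrier, counted from the separated molecules, by 2.3 kcal/mol.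

Where does the step lead? The path ends with a reaction energy of -26.3 kcal/mol at B3LYP-D3(BJ)/def2-SVP in the gas phase, in electronic energy, between the minima at the two ends of the path. The step has a reaction energy of -29.5 kcal/mol at ωB97M-V/def2-TZVP//B3LYP-D3(BJ)/def2-SVP in the gas phase, in electronic energy, between the minima at the two ends of the path.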